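`CC[N-:6]/[N+:1](C)=[N:4]/C.CO[C:9]#[CH:7]>>CC[N:6]1[N:1](C)[N:4](C)[CH:7]=[C:9]1OC`

`C/[N:4]=[N+:1](\C)[N-:6]C(=O)C(F)(F)F.CO[C:9]#[CH:7]>>CO[C:9]1=[CH:7][N:4](C)[N:1](C)[N:6]1C(=O)C(F)(F)F`

The two reactions drawn here belong to one class: read from left to right, each is a 1,3-dipolar cycloaddition of an azimine to an alkyne.

The ethyl member and the trifluoroacetyl member share one alkyne, methoxyacetylene, in which C9 carries the methoxy group and C7 carries hydrogen. They also share the azimine frame, a chain of three nitrogens: N4, N1 and N6. N4 bears a methyl group and is doubly bonded to N1; N1 bears a second methyl group and the formal positive charge; N6, singly bonded to N1, bears the formal negative charge. The two ends of this chain, N4 and N6, are the atoms that meet the alkyne. Two bonds form, N4-C7 and N6-C9, and as drawn none breaks outright. N4-N1 drops to a single bond, and C7-C9 goes from a triple bond to a double bond. The one group that is changed sits on N6, directly on an atom that acquires a new bond: the ethyl member has an ethyl group there, attached through its methylene carbon, and the trifluoroacetyl member has a trifluoroacetyl group, attached through its carbonyl carbon, which in turn carries the trifluoromethyl group. Each product is a neutral five-membered ring of N6, N1, N4, C7 and C9, with the three nitrogens adjacent, a double bond between C7 and C9, and the group on N6 retained.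

Electronic energy and the gas phase apply to every barrier here; the geometries come from B3LYP-D3(BJ)/def2-SVP for both levels; at 1.0 kcal/mol or less a gap counts as too close to call; for either member a barrier is the height above the separated molecules.

At B3LYP-D3(BJ)/def2-SVP one finds a barrier of 13.5 kcal/mol for the ethyl member and of 3.6 kcal/mol for the trifluoroacetyl member; the trifluoroacetyl member's is the lower by 9.9 kcal/mol.

At ωB97M-V/def2-TZVP the calculation gives 19.0 kcal/mol for the ethyl member and 11.6 kcal/mol for the trifluoroacetyl member, a gap of 7.4 kcal/mol with the trifluoroacetyl member as the lower.

From B3LYP-D3(BJ)/def2-SVP to ωB97M-V/def2-TZVP the ethyl member's barrier moves by +5.5 kcal/mol and the trifluoroacetyl member's by +8.0 kcal/mol; with its sign, as the trifluoroacetyl member's barrier less the ethyl member's, the gap reads -9.9 kcal/mol and then -7.4 kcal/mol: a move of 2.5 kcal/mol.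

Among 354 counted pairs that 297 reactions of the class form, a barrier's move has a median size of 6.0 kcal/mol, a gap's move one of 0.5 kcal/mol, and eight of ten gaps move by no more than 1.6 kcal/mol; the order that is called at B3LYP-D3(BJ)/def2-SVP, in 213 pairs, stands at ωB97M-V/def2-TZVP in 187, is turned round in 1 and is too close to call in 25; this pair is one of those counted.

If a further pair of this class is in question, carry the gap over from B3LYP-D3(BJ)/def2-SVP to ωB97M-V/def2-TZVP unchanged and allow 1.6 kcal/mol, which covers eight cases of ten; a barrier by itself moves by 6.0 kcal/mol in the median, at least twice as far as a gap (0.5 kcal/mol); these numbers leave aside how near either level comes to the truth.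

This pair's gap moves by 2.5 kcal/mol, beyond the allowance of 1.6 kcal/mol; and the order stands: the lower barrier is the trifluoroacetyl member's at B3LYP-D3(BJ)/def2-SVP and at ωB97M-V/def2-TZVP.

How often such an estimate holds was counted on some computed cases of the class; for further cases it may hold less often.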